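Look at the reactant `C[Si](C)(C)O[C:9]1=[CH:1][CH:6]=[CH:3]C[CH2:4]1` before anything else. What sits on the reacting atoms? C9 carries the trimethylsilyloxy group and is drawn with a double bond to C1. C4, next to C9, is saturated and holds the hydrogen H4. At the other end of the diene stands C3, whose neighbour is a ring methylene. In this step the H4-C4 bond breaks and the H4-C3 bond forms. C4-C9 rises to a double bond and C9-C1 drops to a single bond. C1-C6 rises to a double bond and C6-C3 drops to a single bond. You arrive at `C[Si](C)(C)O[C:9]1=[CH:4]C[CH2:3][CH:6]=[CH:1]1`, again a diene in a six-membered ring.

How high would you put the climb from the structures alone? The forecaster reasoned that the ring keeps the two ends of the diene close. It thought that such a ring still could not give the moving hydrogen a comfortable route. The forecaster judged the oxygen substituent a donor that should ease the saddle point somewhat. For the reaction energy, the forecaster argued that a donor at the end of the diene should conjugate best, so the product was expected to lie somewhat above the reactant.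

Now to the energies, and you need a convention: the level is ωB97M-V/def2-TZVP//B3LYP-D3(BJ)/def2-SVP in the gas phase and the energies are given in electronic energy, unless something else is named; a barrier is counted from the reactant at its lowest located minimum. For the hydrogen shift the calculation gives a barrier in electronic energy above the reactant at its lowest located minimum at ωB97M-V/def2-TZVP//B3LYP-D3(BJ)/def2-SVP in the gas phase that comes to 46.2 kcal/mol. Concerning this height, the blind forecast of 38.0 kcal/mol for the barrier in electronic energy above the reactant at its lowest located minimum at ωB97M-V/def2-TZVP//B3LYP-D3(BJ)/def2-SVP in the gas phase lies 8.2 kcal/mol under the calculated value. The blind forecast of 2.5 kcal/mol for the reaction energy in electronic energy between the separate, relaxed molecules of the two sides at ωB97M-V/def2-TZVP//B3LYP-D3(BJ)/def2-SVP in the gas phase lies 0.7 kcal/mol over the calculated value and counts as a hit.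

Which other numbers describe the same saddle point? Walk through the kinds of energy. Going from electronic energy to electronic energy with zero-point energy at B3LYP-D3(BJ)/def2-SVP in the gas phase lowers the barrier, counted from the reactant at its lowest located minimum, by 3.4 kcal/mol. With the thermal terms, going from electronic energy to enthalpy at B3LYP-D3(BJ)/def2-SVP in the gas phase lowers the barrier, counted from the reactant at its lowest located minimum, by 3.7 kcal/mol. Next you meet a barrier in free energy (harmonic, 1 atm) above the reactant at its lowest located minimum at ωB97M-V/def2-TZVP//B3LYP-D3(BJ)/def2-SVP in the gas phase that comes to 42.9 kcal/mol. The standard state of a dissolved species is a fixed reference concentration of one mole per litre, where a gas is referred to a fixed pressure. Changing to that state leaves you with a barrier in free energy (harmonic, 1 M) above the reactant at its lowest located minimum at ωB97M-V/def2-TZVP//B3LYP-D3(BJ)/def2-SVP in the gas phase that comes to 42.9 kcal/mol. From where else can you count? The path itself offers a barrier in electronic energy above the minimum at the reactant end of the path at ωB97M-V/def2-TZVP//B3LYP-D3(BJ)/def2-SVP in the gas phase that comes to 46.2 kcal/mol. With the low modes treated separately, the saddle point has a barrier in free energy (low modes after Grimme, 1 atm) above the reactant at its lowest located minimum at ωB97M-V/def2-TZVP//B3LYP-D3(BJ)/def2-SVP in the gas phase that comes to 43.1 kcal/mol.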